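`C[C@@H:2]1[CH:5]=[C:8](c2ccc([N+](=O)[O-])cc2)[CH2:3][O:9][C:7]1=O`

A: The bonds at stake are C2-C7 and C3-O9, which both break in `C[C@@H:2]1[CH:5]=[C:8](c2ccc([N+](=O)[O-])cc2)[CH2:3][O:9][C:7]1=O>>C/[CH:2]=[CH:5]/[C:8](c1ccc([N+](=O)[O-])cc1)=[CH2:3].O=[C:7]=[O:9]`.

B: And what gets made?

A: No new link appears between atoms that were apart. C2-C5 rises to a double bond, C8-C3 rises to a double bond and O9-C7 rises to a double bond, while C5-C8 drops to a single bond.

B: What does that do to the ring?

A: The reactant's ring has six members. It opens into two fragments. C7 leaves with both its oxygens, so carbon dioxide departs. The carbons C2, C5, C8 and C3 remain as a chain, with the methyl group on C2 and the nitrophenyl group on C8. The stereocentre at C2 is gone in the drawn product.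

A: As drawn, from left to right, this step is a retro-hetero-Diels-Alder loss of carbon dioxide from a 3,6-dihydro-2-pyranone to a diene.

B: How high is the saddle point of that step, and where does the count of its height start? Does the number stay put from one level of theory to the next? What does a surrounding continuum do to it?

A: One convention serves for all of it: barriers are counted from the reactant at its lowest located minimum; unless something else is named they are given in electronic energy, in the gas phase, at ωB97M-V/def2-TZVP//B3LYP-D3(BJ)/def2-SVP. For this step the calculation arrives at a barrier of 45.1 kcal/mol in electronic energy above the reactant at its lowest located minimum at ωB97M-V/def2-TZVP//B3LYP-D3(BJ)/def2-SVP in the gas phase.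

B: Only one molecule goes in. What about the minimum at the end of the path itself?

A: For that minimum the computed figure is a barrier of 45.1 kcal/mol in electronic energy above the minimum at the reactant end of the path at ωB97M-V/def2-TZVP//B3LYP-D3(BJ)/def2-SVP in the gas phase.

B: Now keep the geometries and change the level.

A: The barrier in electronic energy above the reactant at its lowest located minimum in the gas phase, always with the saddle point and the minima on both sides as optimised at B3LYP-D3(BJ)/def2-SVP, comes to 39.7 kcal/mol at B3LYP-D3(BJ)/def2-SVP, 46.4 kcal/mol at M06-2X/def2-TZVP, 47.3 kcal/mol at ωB97X-D/def2-SVP, 44.5 kcal/mol at ωB97X-D/def2-TZVP and 45.1 kcal/mol at ωB97M-V/def2-TZVP.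

B: And each of them against the level that produced the geometries?

A: Going from B3LYP-D3(BJ)/def2-SVP to M06-2X/def2-TZVP//B3LYP-D3(BJ)/def2-SVP, in electronic energy in the gas phase, raises the barrier, counted from the reactant at its lowest located minimum, by 6.8 kcal/mol. Next, going from B3LYP-D3(BJ)/def2-SVP to ωB97X-D/def2-SVP//B3LYP-D3(BJ)/def2-SVP, in electronic energy in the gas phase, raises the barrier, counted from the reactant at its lowest located minimum, by 7.6 kcal/mol. Then, going from B3LYP-D3(BJ)/def2-SVP to ωB97X-D/def2-TZVP//B3LYP-D3(BJ)/def2-SVP, in electronic energy in the gas phase, raises the barrier, counted from the reactant at its lowest located minimum, by 4.9 kcal/mol.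

B: What about a continuum around the molecule?

A: Going from the gas phase to a conductor-like polarizable continuum model of acetonitrile at B3LYP-D3(BJ)/def2-SVP, in electronic energy, moves the barrier, counted from the reactant at its lowest located minimum, by 0.9 kcal/mol, which counts as about the same. Next, going from the gas phase to the SMD (solvation model based on density) continuum model of acetonitrile at B3LYP-D3(BJ)/def2-SVP, in electronic energy, moves the barrier, counted from the reactant at its lowest located minimum, by 0.5 kcal/mol, which counts as about the same. Then, going from the gas phase to a conductor-like polarizable continuum model of toluene at B3LYP-D3(BJ)/def2-SVP, in electronic energy, moves the barrier, counted from the reactant at its lowest located minimum, by 0.4 kcal/mol, which counts as about the same. The remaining model completes the set: going from the gas phase to the SMD (solvation model based on density) continuum model of toluene at B3LYP-D3(BJ)/def2-SVP, in electronic energy, moves the barrier, counted from the reactant at its lowest located minimum, by 0.0 kcal/mol, which counts as about the same.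

B: Where does the step lead?

A: The far end of the path holds the diene `C=C(/C=C/C)c1ccc([N+](=O)[O-])cc1` and `O=C=O`. The calculation has a reaction energy in electronic energy between the minima at the two ends of the path at ωB97M-V/def2-TZVP//B3LYP-D3(BJ)/def2-SVP in the gas phase that comes to -1.9 kcal/mol. Beside it stands a reaction energy in electronic energy between the minima at the two ends of the path at B3LYP-D3(BJ)/def2-SVP in the gas phase that comes to -2.4 kcal/mol.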